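In `C[Si](C)(C)[C@H:2]1[C:9](=O)[CH:3]=[C:4]1C(F)(F)F>>C[Si](C)(C)/[CH:2]=[C:4](/C(F)(F)F)[CH:3]=[C:9]=O` one bond has to break, C9-C2, and none has to form. The starting material is a four-membered ring ketone, and that ring opens at this bond. Then C9-C3 rises to a double bond, which gives the ketene end of the chain, C4-C2 rises to a double bond as well, and C3-C4 drops to a single bond. The trifluoromethyl group stays on C4 throughout.

The second reaction starts from `COC(=O)O[C@H:2]1[C:9](=O)[CH:3]=[C:4]1C(F)(F)F` and breaks the same bond. The ring and the trifluoromethyl group are as they were, and the one change is the group on C2. In the trimethylsilyl member, silicon sits directly on C2; in the methoxycarbonyloxy member, an oxygen does. The change therefore stands right on an atom that loses a bond, and a chemist at the hood has three plain questions. What does the swap do to the barrier? What happens to the charge on C2 while C9-C2 is breaking? And where does each ring opening end?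

The energies need a convention: unless something else is named, an energy here is an electronic energy at ωB97M-V/def2-TZVP on geometries from B3LYP-D3(BJ)/def2-SVP in the gas phase, and a barrier is counted from the minimum at the reactant end of the path. With that in hand, from the trimethylsilyl member to the methoxycarbonyloxy member the barrier in electronic energy above the minimum at the reactant end of the path at ωB97M-V/def2-TZVP//B3LYP-D3(BJ)/def2-SVP in the gas phase goes up by 11.0 kcal/mol, from 24.9 kcal/mol to 35.9 kcal/mol.

Now for the two transition states, where bond orders are Wiberg bond orders in the IAO basis and charges are IAO charges, at B3LYP-D3(BJ)/def2-SVP. The place to start is C2, the atom that carries the changed group. At this carbon, the charge on C2 at the transition state of the methoxycarbonyloxy member, -0.03 e, is more positive than that at the transition state of the trimethylsilyl member, -0.50 e. The other end of the breaking bond is C9, the carbon that keeps the oxygen of the ketone. Does the swap reach that far? Here the charge on C9 at the transition state of the trimethylsilyl member, 0.41 e, and that at the transition state of the methoxycarbonyloxy member, 0.40 e, are about the same. As for the position along the path, the transition state is central in both members.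

Next come the open chains at the end of the step, where the reaction energy in electronic energy between the minima at the two ends of the path at ωB97M-V/def2-TZVP//B3LYP-D3(BJ)/def2-SVP in the gas phase for the methoxycarbonyloxy member, -8.5 kcal/mol, is lower than that for the trimethylsilyl member, -1.5 kcal/mol.

One last check on the two barriers comes from the method that supplied the structures. For the silicon compound it gives a 22.8 kcal/mol barrier in electronic energy above the minimum at the reactant end of the path at B3LYP-D3(BJ)/def2-SVP in the gas phase for the trimethylsilyl member. The companion compound shows a 32.2 kcal/mol barrier in electronic energy above the minimum at the reactant end of the path at B3LYP-D3(BJ)/def2-SVP in the gas phase for the methoxycarbonyloxy member.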